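What do the drawn structures show before any energy is asked for? The reactant `[CH2:10]=[CH:2][CH2:6][O:1][c:9]1[cH:8][cH:5][cH:7]c(SC)c1` is a benzene ring with two substituents. An allyloxy group hangs on C9 through O1, and a methylthio group sits on the ring carbon meta to C9, on the side turned from C8. C8 itself carries only a hydrogen, as do C5 and C7. The allyl chain runs from O1 through C6 and C2 to the terminal methylene C10 and bears no substituent. To reach `[CH2:6]=[CH:2][CH2:10][C@@H:8]1[CH:5]=[CH:7]C(SC)=C[C:9]1=[O:1]`, O1-C6 breaks and C8-C10 forms. C9-O1 rises to a double bond, and so does C6-C2, while C2-C10 drops to a single bond. C8 ends with four single bonds. Six of the labelled atoms make up the ring at the saddle point, whose shape is a boat.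

How high would one place this saddle point from the structures alone? The forecaster reasoned that the methylthio group lies outside the reacting array and should matter only mildly. It reasoned that giving up the ring's cyclic conjugation should make the step demanding, and that the boat should cost something extra through eclipsing between the allyl unit and the ring. For the reaction energy, the forecaster argued that a new carbonyl group and a new carbon-carbon single bond would roughly pay for that sacrifice, so it expected a slightly endothermic step.

Which convention has to be fixed before a number means anything? Here the level is ωB97M-V/def2-TZVP//B3LYP-D3(BJ)/def2-SVP in the gas phase and the energies are given in electronic energy, unless something else is named; a barrier is counted from the reactant at its lowest located minimum. With that settled, the saddle point has a barrier in electronic energy above the reactant at its lowest located minimum at ωB97M-V/def2-TZVP//B3LYP-D3(BJ)/def2-SVP in the gas phase that comes to 43.6 kcal/mol. On the height of the step, the blind forecast of 34.0 kcal/mol for the barrier in electronic energy above the reactant at its lowest located minimum at ωB97M-V/def2-TZVP//B3LYP-D3(BJ)/def2-SVP in the gas phase lies 9.6 kcal/mol under the calculated value. The blind forecast of 4.0 kcal/mol for the reaction energy in electronic energy between the separate, relaxed molecules of the two sides at ωB97M-V/def2-TZVP//B3LYP-D3(BJ)/def2-SVP in the gas phase lies 1.4 kcal/mol under the calculated value and counts as a hit.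

What happens to that figure on passing to another kind of energy? For the vibrational ground level, going from electronic energy to electronic energy with zero-point energy at B3LYP-D3(BJ)/def2-SVP in the gas phase lowers the barrier, counted from the reactant at its lowest located minimum, by 1.7 kcal/mol. The enthalpy of activation is the difference in heat content between saddle point and reactant, thermal terms included. For it, going from electronic energy to enthalpy at B3LYP-D3(BJ)/def2-SVP in the gas phase lowers the barrier, counted from the reactant at its lowest located minimum, by 1.9 kcal/mol. Next comes the free energy, where going from electronic energy to free energy (harmonic, 1 atm) at B3LYP-D3(BJ)/def2-SVP in the gas phase moves the barrier, counted from the reactant at its lowest located minimum, by 0.9 kcal/mol, which counts as about the same. With the soft vibrations handled differently, going from electronic energy to free energy (low modes after Grimme, 1 atm) at B3LYP-D3(BJ)/def2-SVP in the gas phase lowers the barrier, counted from the reactant at its lowest located minimum, by 1.2 kcal/mol. What does the other standard state give? The calculation returns a barrier in free energy (harmonic, 1 M) above the reactant at its lowest located minimum at ωB97M-V/def2-TZVP//B3LYP-D3(BJ)/def2-SVP in the gas phase that comes to 42.7 kcal/mol.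

From where else can the count start? Following the path back from the saddle point ends in a minimum of its own, and from there one finds a barrier in electronic energy above the minimum at the reactant end of the path at ωB97M-V/def2-TZVP//B3LYP-D3(BJ)/def2-SVP in the gas phase that comes to 43.0 kcal/mol.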